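The bonds to read off are those of `CC(=O)OC[C:6]([C-:3](C(F)(F)F)[N+:1](C)=[CH2:9])=[O:2]>>CC(=O)OC[C:6]1=[C:3](C(F)(F)F)[N:1](C)[CH2:9][O:2]1`. One bond forms, C9-O2, and none is drawn as breaking. N1-C9 drops to a single bond, C6-O2 drops to a single bond, and C3-C6 rises to a double bond. In the reactant, N1 carries the positive formal charge and C3 the negative one, while the product as drawn has no formal charges. C3 keeps its trifluoromethyl group, N1 keeps its methyl group, and the side chain with the ester group stays on C6. The drawn product has a five-membered ring.

The step drawn here, read from left to right, is a ring closure of an acyl azomethine ylide to a 4-oxazoline.

One saddle point can carry several numbers, all of them correct. So what is meant by the barrier of this closure? How high does it stand under one stated convention, how does that figure respond to a new level of theory or a new medium, and where does the path end? These questions can be taken one at a time.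

How high is the saddle point? What follows is electronic energy at ωB97M-V/def2-TZVP on geometries from B3LYP-D3(BJ)/def2-SVP in the gas phase, with each barrier counted from the reactant at its lowest located minimum, wherever nothing else is named. The ring closure faces a barrier that comes to 1.6 kcal/mol in electronic energy above the reactant at its lowest located minimum at ωB97M-V/def2-TZVP//B3LYP-D3(BJ)/def2-SVP in the gas phase.

Does that figure stay put when the structures stay the same and only the level of theory is changed? The barrier in electronic energy above the reactant at its lowest located minimum in the gas phase, always with the saddle point and the minima on both sides as optimised at B3LYP-D3(BJ)/def2-SVP, comes to 3.6 kcal/mol at B3LYP-D3(BJ)/def2-SVP, 1.8 kcal/mol at PBE0-D3(BJ)/def2-TZVP, 2.7 kcal/mol at ωB97X-D/def2-SVP, 2.2 kcal/mol at ωB97X-D/def2-TZVP and 1.6 kcal/mol at ωB97M-V/def2-TZVP.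

How far does each figure lie from the value at the level that supplied the geometries? Three comparisons settle this. Going from B3LYP-D3(BJ)/def2-SVP to PBE0-D3(BJ)/def2-TZVP//B3LYP-D3(BJ)/def2-SVP, in electronic energy in the gas phase, lowers the barrier, counted from the reactant at its lowest located minimum, by 1.8 kcal/mol. Next, going from B3LYP-D3(BJ)/def2-SVP to ωB97X-D/def2-SVP//B3LYP-D3(BJ)/def2-SVP, in electronic energy in the gas phase, moves the barrier, counted from the reactant at its lowest located minimum, by 0.9 kcal/mol: the two values count as about the same. The third comparison stays with that functional family: going from B3LYP-D3(BJ)/def2-SVP to ωB97X-D/def2-TZVP//B3LYP-D3(BJ)/def2-SVP, in electronic energy in the gas phase, lowers the barrier, counted from the reactant at its lowest located minimum, by 1.4 kcal/mol.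

What happens once a continuum medium surrounds the molecule? Two solvents, each treated with two continuum models, take up that question. In the opening case, the barrier, counted from the reactant at its lowest located minimum, rises by 1.6 kcal/mol on the way from the gas phase into a conductor-like polarizable continuum model of acetonitrile, at B3LYP-D3(BJ)/def2-SVP, in electronic energy. Staying with that solvent and turning to its second model, the barrier, counted from the reactant at its lowest located minimum, moves by 1.0 kcal/mol on the way from the gas phase into the SMD (solvation model based on density) continuum model of acetonitrile, at B3LYP-D3(BJ)/def2-SVP, in electronic energy: the two values count as about the same. For the other solvent, the barrier, counted from the reactant at its lowest located minimum, moves by 0.8 kcal/mol on the way from the gas phase into a conductor-like polarizable continuum model of toluene, at B3LYP-D3(BJ)/def2-SVP, in electronic energy: the two values count as about the same. Its second model completes the series: the barrier, counted from the reactant at its lowest located minimum, moves by 0.5 kcal/mol on the way from the gas phase into the SMD (solvation model based on density) continuum model of toluene, at B3LYP-D3(BJ)/def2-SVP, in electronic energy: the two values count as about the same.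

One question remains: where does the closed ring stand against the open reactant?

The step has a reaction energy that comes to -8.6 kcal/mol in electronic energy between the minima at the two ends of the path at B3LYP-D3(BJ)/def2-SVP in the gas phase.

The path has a reaction energy that comes to -15.6 kcal/mol in electronic energy between the minima at the two ends of the path at ωB97M-V/def2-TZVP//B3LYP-D3(BJ)/def2-SVP in the gas phase.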